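Given the reaction `CC(C)(C)[C@@H:6]1[CH2:5][C@H:9]2[CH:7]=[CH:4][C@@H:2]1[CH:11]=[CH:3]2>>CC(C)(C)[CH:6]=[CH2:5].[cH:9]1[cH:7][cH:4][cH:2][cH:11][cH:3]1`, what becomes of C9-C5 and C2-C6, the two bonds that have to break, and how high is the barrier of the step? As drawn, from left to right, this step is a retro-Diels-Alder loss of an alkene from a bicyclooctadiene to an arene.

The answer starts at the two bridgehead carbons, C9 and C2. Each bears one hydrogen and is bonded to three ring carbons: C9 to C5, C7 and C3, and C2 to C6, C4 and C11. Three bridges join these two atoms. One runs through C7 and C4, which share a double bond, with C7 on C9 and C4 on C2. Another runs through C3 and C11, which also share a double bond, with C3 on C9 and C11 on C2. The third runs through C5 and C6, which share a single bond. C5 is a methylene carbon on C9. C6 stands on C2 and bears one hydrogen and the tert-butyl group, the one substituent of the reactant. The two breaking bonds therefore differ as drawn: C2-C6 ends at the carbon with the tert-butyl group, and C9-C5 ends at the methylene carbon. C6, C9 and C2 are stereocentres as drawn, and none of them remains one in the products.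

C9-C5 and C2-C6 break, and C6-C5 rises to a double bond. C9-C7, C9-C3, C4-C2 and C2-C11 gain double-bond character, and the double bonds C7-C4 and C11-C3 drop in order. What is new is a benzene ring, each of its six carbons bearing one hydrogen, and a separate alkene with a terminal methylene at C5 and the tert-butyl group at C6.

Both barriers count from the reactant at its lowest located minimum, at B3LYP-D3(BJ)/def2-SVP in the gas phase, with geometries and harmonic frequencies of that level; in this class one molecule passes through the saddle point. Vibrations keep half a quantum each even at absolute zero: the zero-point energy; its change on the way to the saddle point goes into the barrier. In electronic energy 29.0 kcal/mol, with zero-point energy 26.4 kcal/mol: this reaction's correction comes to -2.6 kcal/mol. 113 reactions counted for the class: a median correction of -2.7 kcal/mol, four in five between -3.0 kcal/mol and -2.5 kcal/mol. A margin of 0.3 kcal/mol around the electronic barrier less 2.7 kcal/mol took in at least four in five of these reactions: keep it for a further reaction. Here: 26.3 kcal/mol with the median correction, 26.4 kcal/mol by the calculation: 0.1 kcal/mol apart, inside the margin. This step's electronic barrier is better taken from ωB97M-V/def2-TZVP, which on the same geometries gives 36.2 kcal/mol.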